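`c1cc(C[N:2]([CH3:3])[C:4](=[O:7])[N:5]2[CH2:6]c3nc(n(c3C[CH2:1]2)CC2CC2)C(C)(C)C)ccc1`

A five-membered imidazole ring shares one carbon-carbon edge with a six-membered ring, and that second ring holds a single nitrogen, N5, flanked by the methylenes C1 and C6. C6 is bonded directly to an imidazole carbon, while C1 reaches the imidazole through one further methylene. The imidazole carries a tert-butyl group on the carbon between its two nitrogens and a cyclopropylmethyl group on one of those nitrogens. The full structure is `c1cc(C[N:2]([CH3:3])[C:4](=[O:7])[N:5]2[CH2:6]c3nc(n(c3C[CH2:1]2)CC2CC2)C(C)(C)C)ccc1`. N5 bears the carbonyl carbon C4, which also holds O7 and N2, and N2 carries the methyl C3 and a benzyl group. The moving part is C4-N5. The step is a rotation about the carbon-nitrogen bond in a urea. C1 and C6 travel with N5, while O7 and N2 stay with C4. OrbMol v2 (a neural network potential) supplied coordinates and energies.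

The forecaster began from the fact that this is a fully substituted urea, in which N5 had to share the carbonyl's demand for electrons with N2, and judged that this sharing weakened the double-bond character of each carbon-nitrogen link. It added that crowding between the ring methylenes and the groups on N2 twisted the starting form and raised its energy, so that part of the cost of rotation was already paid. On those grounds it put the barrier well below that of a simple amide, with no surroundings to stabilise the polar flat form. For the saddle point it pictured the lone pair of N5 lying roughly in the carbonyl plane, with N5 turning pyramidal and conjugation moving onto N2, so that C4-N2 shortened while C4-N5 stretched toward a plain single bond. It then compared the two end forms, which differ only in which ring methylene faces O7. C6, beside the imidazole carbon, seemed a little poorer in electrons than the plain methylene C1, and its hydrogens a little more acidic, which favoured the oxygen lying near C6. With the far groups on the imidazole out of reach of the urea, it judged the end nearly equal in energy to the start, perhaps very slightly above it.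

Barriers start from the starting form, in gas-phase electronic energy. The computation gives a 5.3 kcal/mol barrier. The barrier rests on one starting conformer. On the barrier the forecaster gave 10.0 kcal/mol, which is 4.7 kcal/mol too high. The step ends 3.3 kcal/mol below its start. The same profile holds a return barrier of 8.6 kcal/mol. For end minus start the guess was 0.2 kcal/mol, 3.5 kcal/mol too high. C6 and C1 trade places: C6 is on the side of O7 at the start, C1 at the end. Just one of the two ways over the top was followed. At the saddle point both groups on N5 lean toward O7, one on each face of the carbonyl plane. Two torsions about the axis track the turn. The torsion angle O7-C4-N5-C1 reads 64° at the saddle point, against about 125° at the start and about 0° at the end. The torsion O7-C4-N5-C6 reads -65° at the saddle point, against about -5° at the start and about -135° at the end. The sum of the three bond angles at N5 is 343° at the start, about 335° at the transition state and 347° at the end. The departure from flat about N2-C4 moves from about 10° through about 0° at the saddle point to about 5°. C4-O7 stays at 1.22 Å throughout. C4-N2 passes from 1.38 Å through 1.36 Å in the transition state to 1.38 Å. The potential was trained to match ωB97M-V/def2-TZVPD. C4-N5 passes from 1.40 Å through 1.43 Å at the saddle to 1.39 Å. The forecast of 1.44 Å for the axis at the saddle point proved 0.01 Å too long.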